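Start with what sits around the reacting atoms in `FC(F)(F)O/[C:5](=[CH:4]\CCC[CH:8]=[CH2:9])[CH:1]=[CH2:6]>>FC(F)(F)O[C:5]1=[CH:1][CH2:6][CH2:9][C@H:8]2CCC[C@@H:4]21`. The trifluoromethoxy group is on C5, an inner carbon of the run C4, C5, C1, C6. C6 is a methylene end. C4 carries a chain of three methylene groups, and that chain ends at C8, which is doubly bonded to the methylene end C9. As drawn, from left to right, this step is an intramolecular Diels-Alder reaction. C4-C8 and C6-C9 are the two bonds that form. C5-C1 rises to a double bond, while C4-C5, C1-C6 and C8-C9 each drop to a single bond. In the product as drawn, the three-methylene chain closes a five-membered ring, and that ring is fused to a six-membered ring carrying the trifluoromethoxy group.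

The forecaster reasoned that the oxygen on C5 should help the diene only modestly, since its trifluoromethyl group would weaken it. It expected no strong polarisation from the plain terminal alkene either. The forecaster thought that folding the extended chain into the reacting shape would cost energy before bonding set in. It reasoned that a trans closure on a three-carbon tether should cost more than a cis one, and that this should push the barrier up. The forecaster expected a strong energy gain from trading two pi bonds for two sigma bonds, but it thought the new five-membered ring and its trans fusion would eat part of that gain.

Now to the climb itself. For the energies, unless something else is named, an energy here is an electronic energy at ωB97M-V/def2-TZVP on geometries from B3LYP-D3(BJ)/def2-SVP in the gas phase and a barrier is counted from the reactant at its lowest located minimum. The calculation arrives at a barrier that comes to 27.2 kcal/mol above the reactant at its lowest located minimum, in electronic energy at ωB97M-V/def2-TZVP//B3LYP-D3(BJ)/def2-SVP in the gas phase. The blind forecast of 27.0 kcal/mol for the barrier in electronic energy above the reactant at its lowest located minimum at ωB97M-V/def2-TZVP//B3LYP-D3(BJ)/def2-SVP in the gas phase turned out 0.2 kcal/mol too low, which counts as a hit.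

A synthetic chemist will want that climb in other kinds of energy too. Zero-point energy brings a barrier that comes to 27.9 kcal/mol above the reactant at its lowest located minimum, in electronic energy with zero-point energy at ωB97M-V/def2-TZVP//B3LYP-D3(BJ)/def2-SVP in the gas phase. Enthalpy comes with a barrier that comes to 26.6 kcal/mol above the reactant at its lowest located minimum, in enthalpy at ωB97M-V/def2-TZVP//B3LYP-D3(BJ)/def2-SVP in the gas phase. Free energy is the next stop, with a barrier that comes to 31.0 kcal/mol above the reactant at its lowest located minimum, in free energy (harmonic, 1 atm) at ωB97M-V/def2-TZVP//B3LYP-D3(BJ)/def2-SVP in the gas phase. Treating the soft vibrations differently yields a barrier that comes to 29.9 kcal/mol above the reactant at its lowest located minimum, in free energy (low modes after Grimme, 1 atm) at ωB97M-V/def2-TZVP//B3LYP-D3(BJ)/def2-SVP in the gas phase.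

The standard state of a free energy says at what concentration of dissolved species, or at what pressure of gas, each species is counted. The other standard state gives a barrier that comes to 31.0 kcal/mol above the reactant at its lowest located minimum, in free energy (harmonic, 1 M) at ωB97M-V/def2-TZVP//B3LYP-D3(BJ)/def2-SVP in the gas phase. With the soft vibrations treated as before, it gives a barrier that comes to 29.9 kcal/mol above the reactant at its lowest located minimum, in free energy (low modes after Grimme, 1 M) at ωB97M-V/def2-TZVP//B3LYP-D3(BJ)/def2-SVP in the gas phase.

Next, keep the structures and change the method: on the geometries optimised at B3LYP-D3(BJ)/def2-SVP, the saddle point's and those of the minima on both sides, the barrier in electronic energy above the reactant at its lowest located minimum in the gas phase comes to 22.4 kcal/mol at B3LYP-D3(BJ)/def2-SVP, 26.8 kcal/mol at M06-2X/def2-TZVP, 20.0 kcal/mol at PBE0-D3(BJ)/def2-SVP, 21.7 kcal/mol at PBE0-D3(BJ)/def2-TZVP and 27.2 kcal/mol at ωB97M-V/def2-TZVP. Against the level that built the geometries, going from B3LYP-D3(BJ)/def2-SVP to M06-2X/def2-TZVP//B3LYP-D3(BJ)/def2-SVP, in electronic energy in the gas phase, raises the barrier, counted from the reactant at its lowest located minimum, by 4.4 kcal/mol. In a second comparison, going from B3LYP-D3(BJ)/def2-SVP to PBE0-D3(BJ)/def2-SVP//B3LYP-D3(BJ)/def2-SVP, in electronic energy in the gas phase, lowers the barrier, counted from the reactant at its lowest located minimum, by 2.4 kcal/mol. In a third, going from B3LYP-D3(BJ)/def2-SVP to PBE0-D3(BJ)/def2-TZVP//B3LYP-D3(BJ)/def2-SVP, in electronic energy in the gas phase, moves the barrier, counted from the reactant at its lowest located minimum, by 0.7 kcal/mol: the two values count as about the same.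

The step ends at the bicyclic product `FC(F)(F)OC1=CCC[C@H]2CCC[C@H]12`. The path shows a reaction energy of -38.9 kcal/mol between the minima at the two ends of the path, in electronic energy at ωB97M-V/def2-TZVP//B3LYP-D3(BJ)/def2-SVP in the gas phase. It also shows a reaction energy of -35.2 kcal/mol between the minima at the two ends of the path, in electronic energy at B3LYP-D3(BJ)/def2-SVP in the gas phase. The step has a reaction energy of -37.2 kcal/mol between the reactant and the product, each at its lowest located minimum, in electronic energy at ωB97M-V/def2-TZVP//B3LYP-D3(BJ)/def2-SVP in the gas phase. The blind forecast of -35.0 kcal/mol for the reaction energy in electronic energy between the reactant and the product, each at its lowest located minimum at ωB97M-V/def2-TZVP//B3LYP-D3(BJ)/def2-SVP in the gas phase turned out 2.2 kcal/mol too high.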